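Look at the drawing with me: `c1([CH2:1]NC(c2c(n(nc2)-c2ccc(cc2)Cl)C)=O)ncccc1.c1cc2c(cc1)C(=O)[N:6](C2=O)[O:9]>>c1ccnc(c1)[CH:1]NC(c1c(C)n(nc1)-c1ccc(Cl)cc1)=O.c1c2C([N:6](C(c2ccc1)=O)[OH:9])=O`. On the left stand the substrate and the phthalimide oxyl. In the substrate, C1 carries H1, a pyridine ring and the amide nitrogen. In the phthalimide oxyl, O9 is bonded to N6, the nitrogen of the imide ring, and carries no hydrogen. What is different on the right? The former H1 stands on O9. C1-H1 breaks and H1-O9 forms.

This is a hydrogen atom transfer to the phthalimide N-oxyl radical.

What can you reason from this alone? The forecaster had the drawings, the changing bonds, the method and what was asked, and no number. The forecaster expected C1-H1 to be clearly weaker than an ordinary benzylic bond. The pyridine ring should spread the spin at C1, and the amide nitrogen should donate its lone pair there. The forecaster judged the new oxygen-hydrogen bond to be moderately strong. The forecaster argued that the electrophilic oxygen radical should meet an electron-rich carbon next to nitrogen. The electron-poor pyridine ring should offset this slightly. The forecaster expected a moderate intrinsic barrier here. The two partners should attract each other, and the forecaster thought some of that attraction would be lost at the transition state. That loss should add a little to the barrier.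

And the lengths? The forecaster pictured a balanced transfer with a central transition state. The forecaster reasoned that an oxygen-hydrogen bond should be intrinsically shorter than a carbon-hydrogen bond. It expected C1-H1 to be slightly longer than H1-O9 in the transition structure.

Now to the calculation. Barriers are counted from the complex of both partners, as gas-phase electronic energy. OrbMol v2 (a neural network potential) supplied both geometries and energies. The potential was trained to match ωB97M-V with def2-TZVPD. Electronic energies were corrected by a small network taught on like steps at the potential's target DFT level.

How high is the climb? The calculation arrives at a 17.8 kcal/mol barrier. The blind forecast of 10.0 kcal/mol for the barrier turned out 7.8 kcal/mol too low. And the step as a whole? Across it you find a -9.4 kcal/mol reaction energy, from one end of the path to the other, where the products stay together as one complex. One arrangement and conformer of the partners was followed, and a lower one may exist.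

Now turn to the bonds around the moving hydrogen. Take C1-H1, where the optimised structures show C1-H1 measuring 1.10 Å at the reactant end and a C1-H1 distance of 1.27 Å at the saddle. The guess of 1.27 Å for C1-H1 came out right to the printed digit.

Look at O9 next, where the link to the imide nitrogen shows N6-O9 of length 1.25 Å at the reactant end of the path, an N6-O9 distance of 1.32 Å at the saddle and an N6-O9 distance of 1.36 Å in the path's last minimum.

Where does H1 stand on the oxygen side? The computed structures have H1-O9 at 0.98 Å at the path's product end and an H1-O9 distance of 1.31 Å at the saddle. The guess of 1.25 Å for H1-O9 ended up 0.06 Å too short. Electronic energies hold no zero-point energy, and a hydrogen moves in this step. The drawing leaves out a hydrogen bond from the former H1 to a carbonyl oxygen (three bonds from C1), present at the end.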